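On seeing `CC(=O)O/[CH:4]=[CH:3]/[CH2:8][O:5][C:2](N(C)C)=[CH2:9]` next to `CC(=O)O[C@@H:4]([CH2:9][C:2](N(C)C)=[O:5])[CH:3]=[CH2:8]`, the forecaster thought of a sigmatropic shift of the Claisen family. As drawn, C9-C4 forms and O5-C8 breaks. C2-O5 rises to a double bond, and so does C8-C3. C9-C2 drops to a single bond, and so does C3-C4. The reacting atoms C9, C2, O5, C8, C3 and C4 make a ring of six at the transition state, and the path in question has that ring as a boat.

The forecaster reasoned that the dimethylamino group on C2 would push electrons toward C9 and would stabilise the carbonyl group that grows at C2. It reasoned that this push should weaken the allylic carbon-oxygen bond and should make the climb easier than in a plain rearrangement of this family. The forecaster pictured the acetoxy group on C4 as a withdrawing group, so that C4 would be a mildly electrophilic end that should pair well with C9. The boat was expected to cost extra energy over a chair, so the forecaster guessed a barrier set above its own chair estimate. For the geometry the forecaster expected the carbon-oxygen bond to be stretched a little beyond what a simple allyl vinyl ether would show. The forecaster assumed that the carbon-carbon bond would be about midway in forming and that the carbon-oxygen bond would be somewhat beyond midway in breaking. From that the forecaster concluded that the transition state would lie in the middle of the path.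

Now to the optimised structures, geometry to begin with. The new carbon-carbon bond ends the journey with C9-C4 measuring 1.54 Å at the product end of the path. At the saddle point the calculation finds C9-C4 measuring 2.46 Å at the transition state. On that distance, the forecast of 2.25 Å for C9-C4 came out 0.21 Å too short. The bond that has to go starts with O5-C8 measuring 1.43 Å at the reactant end of the path, and the saddle point has O5-C8 measuring 1.91 Å at the transition state. The forecast of 1.95 Å for O5-C8 came out 0.04 Å too long, which counts as a hit. The saddle point carries a single imaginary frequency of 419i cm-1, and of the stretching of the two forming and breaking bonds in the imaginary mode, O5-C8 makes up 60%.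

How high is the climb? For the energies, the level is PBE0-D3(BJ)/def2-SVP//B3LYP-D3(BJ)/def2-SVP in the gas phase and the energies are given in electronic energy with zero-point energy, unless something else is named; a barrier is counted from the reactant at its lowest located minimum. The boat path comes with a barrier of 21.4 kcal/mol in electronic energy with zero-point energy above the reactant at its lowest located minimum at PBE0-D3(BJ)/def2-SVP//B3LYP-D3(BJ)/def2-SVP in the gas phase. As to this height, the blind forecast of 28.0 kcal/mol for the barrier in electronic energy with zero-point energy above the reactant at its lowest located minimum at PBE0-D3(BJ)/def2-SVP//B3LYP-D3(BJ)/def2-SVP in the gas phase came out 6.6 kcal/mol too high. The whole step has a -34.0 kcal/mol reaction energy in electronic energy with zero-point energy between the separate, relaxed molecules of the two sides at PBE0-D3(BJ)/def2-SVP//B3LYP-D3(BJ)/def2-SVP in the gas phase.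

What remains is how far along the path the saddle point stands. A word on bookkeeping: the charges are IAO charges and the bond orders are of Wiberg's kind, in the IAO basis, at B3LYP-D3(BJ)/def2-SVP. The analysis of the saddle point shows a bond order of 0.27 for C9-C4 at the transition state and a bond order of 0.45 for O5-C8. Counted as progress, C9-C4 stands at 27% of its change in bond order, while O5-C8 stands at 52% of its change in bond order. In the calculation, the two forming and breaking bonds have made 39% of their change in bond order on average. Regarding the place of the saddle point on the path, the blind forecast that the transition state would be central does not hold: the transition state is early.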